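I start with the drawing: `C(c1oc(cc1)C#N)(N(C[CH:2]=[CH2:3])c1[c:9]cc(N(C)S(=O)(=O)C)cc1N1CCCCC1)=O>>c1c(N2CCCCC2)c2N(C[CH:2][CH2:3][c:9]2cc1N(C)S(C)(=O)=O)C(=O)c1ccc(C#N)o1`. C9 carries the radical on the aryl ring, right next to the ring carbon that holds the amide nitrogen. That nitrogen carries the allyl group. C3 is the terminal methylene of that group, and C2 is its inner carbon. The piperidine ring stands on the other neighbour of the nitrogen-bearing ring carbon. The drawing shows a closure of a six-membered ring by an aryl radical at an allyl group. I commit to the changes: C3-C9 forms, and C3-C2 drops to a single bond. In the product the radical sits on C2.

What would one expect from these structures? The forecaster reasoned that an unstabilized aryl radical should add with a small intrinsic barrier through an early transition state. It thought the short tether would make the approach to C3 awkward and cost a little extra. It argued that the piperidine group would twist the amide nitrogen out of the aryl plane. It reasoned that the allyl group would then lie above that plane, whereas the radical orbital would lie in it. The chain would have to bend, at some further cost. It concluded that freezing the rotations of the allyl chain should add to the free energy. It expected a long forming bond since the transition state should be early.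

Now the transition state. I look at the new bond, and the saddle point shows C3-C9 at 2.35 Å in the transition structure. The forecast of 2.32 Å for C3-C9 was 0.03 Å too short. In the product I find C3-C9 of length 1.51 Å at the path's product end. The computation shows C3-C2 at 1.32 Å at the reactant end, a C3-C2 distance of 1.34 Å at the saddle and a C3-C2 distance of 1.49 Å at the product end.

Next, the height. For energies, gas-phase free energy (Grimme's treatment of low modes, 298 K, 1 atm) is meant, measured from the path's first minimum. OrbMol v2 (a neural network potential) gave both geometries and energies. The climb comes out as a 5.3 kcal/mol barrier. The blind forecast of 8.5 kcal/mol for the barrier was 3.2 kcal/mol too high. Last, the balance of the step: I read a -38.0 kcal/mol reaction energy, from the first minimum to the last. The path was followed from a single starting conformer. The potential imitates ωB97M-V with def2-TZVPD.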